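The ring of atoms in which the bonds change has five members at the saddle point of `N#C[C:3]#[N+:8][O-:7].O=C/[CH:1]=[CH:4]/c1ccco1>>N#C[C:3]1=[N:8][O:7][C@@H:1](C=O)[C@@H:4]1c1ccco1`: C3, N8, O7, C1 and C4. On the left stands a nitrile oxide: the cyano group is attached to C3, C3 is triply bonded to N8, and N8 is singly bonded to O7, with a formal positive charge on N8 and a formal negative charge on O7. Its partner is an unsaturated aldehyde: C1 carries the formyl group, C4 carries the furan ring, and a trans double bond joins C1 and C4. The two ends of the nitrile oxide unit are C3 and O7, and the two carbons of the alkene are C1 and C4. In the product, C3 is bonded to C4 and O7 is bonded to C1, so a five-membered ring closes through C3, N8, O7, C1 and C4. The oxygen end of the unit thus sits on the carbon that bears the formyl group, and its carbon end sits on the carbon that bears the furan ring. Two bonds form, C3-C4 and O7-C1. C3-N8 drops to a double bond, and C4-C1 drops to a single bond. The product carries no formal charges. C1 and C4 each keep one hydrogen and become stereocentres. The cyano group, the formyl group and the furan ring stay as drawn on C3, C1 and C4. One saddle point separates the complex of the partners from the product, and in it the formyl group is s-cis to the reacting C1-C4 double bond.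

Energies are electronic, at B3LYP-D3(BJ)/def2-SVP; the barrier is counted from the complex of the two partners; each number in a solvent rests on single points at the gas-phase geometries and is set against the gas phase; 0.5 kcal/mol or less counts as about the same. The calculation finds a barrier of 16.7 kcal/mol in the gas phase. Acetonitrile raises the barrier by 0.6 kcal/mol in the conductor-like model and raises it by 1.0 kcal/mol in SMD. Toluene raises the barrier by 0.3 kcal/mol in the conductor-like model and raises it by 1.2 kcal/mol in SMD: the first counts as about the same as in the gas phase. In the conductor-like model the barrier comes out about the same in acetonitrile and in toluene: 0.3 kcal/mol apart. The charges are IAO charges. The labelled atoms are C3, N8 and O7 of the nitrile oxide unit and C1 and C4 of the alkene, and at them C3-C4 and O7-C1 form, C3-N8 drops to a double bond and C4-C1 drops to a single bond. The labelled atoms bear 0.22 e less charge, whatever its sign, at the transition state than at the reactant end of the path. Of every 100 steps computed alike whose labelled atoms bear over 0.10 e less charge, signs aside, at the transition state, acetonitrile in the conductor-like model lowers the barrier in 30, leaves it about the same in 35 and raises it in 35: this step is one of the 35 with the higher barrier; in SMD acetonitrile raises this step's barrier.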